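The forecaster thought on seeing `FC(c1nn(-c2ccc3onc(N)c3c2)c2C(=O)N(CC=Cc21)[c:2]1c(F)cc(-c2c(CN(C)C)cccc2)[cH:9][cH:4]1)(F)F.[CH3:1]>>C1=Cc2c(n(nc2C(F)(F)F)-c2ccc3onc(c3c2)N)C(N([C:2]2C(F)=CC(=[CH:9][C@H:4]2[CH3:1])c2c(cccc2)CN(C)C)C1)=O` that the ring would become a cyclohexadienyl radical with C4 turned tetrahedral. What happens here is an attack of a small carbon radical on a carbon of a six-membered aromatic ring.

Giving up part of the ring's aromatic stabilisation should cost something, so the forecaster expected a real barrier. The new carbon-carbon bond should make the step clearly exothermic. The forecaster inferred an early transition state with a long forming bond and little distortion at C4.

The forecaster argued that the substituents should help modestly. Spin should land on C2 and the lactam nitrogen could offer some stabilisation there. The forecaster thought its lone pair would be tied up by the carbonyl. The forecaster mistakenly thought the aryl group para to C2 could also spread the spin if it stayed reasonably coplanar with the ring, but that group is meta to C4 and sits at a node of the radical. The fluorine should matter little because it would sit at a node of the radical system. The forecaster judged that the lactam group beside C4 would hinder a small methyl radical only slightly. Attraction from the large substrate should also take a little off the electronic energy of the transition state. The forecaster concluded that the barrier should lie slightly below that of a plain benzene ring.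

Now the calculation. Numbers mean gas-phase electronic energy, measured from the separate molecules. Both geometries and energies were obtained with a neural network potential named OrbMol v2.

The step has to clear a 7.5 kcal/mol barrier. The blind forecast of 8.0 kcal/mol for the barrier ended up 0.5 kcal/mol too high. The step as a whole comes with a -18.2 kcal/mol reaction energy, between the separated, relaxed molecules of the two sides. One starting conformer stands behind the barrier.

Now the bonds. The new bond is C4-C1, and C4-C2 and C9-C4 are the ring bonds next to it.

Around the attacked carbon the ring shows C4-C2 measuring 1.38 Å at the reactant end of the path and C9-C4 measuring 1.39 Å in the path's first minimum. The same ring has C4-C2 at 1.41 Å at the saddle and C9-C4 measuring 1.42 Å at the transition state. The two bonds come to C4-C2 measuring 1.50 Å at the product end and C9-C4 measuring 1.50 Å at the end of the path.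

The methyl carbon ends up bonded to the ring with C4-C1 measuring 1.54 Å at the product end of the path. The forming bond shows a C4-C1 separation of 2.18 Å at the transition state. The forecast of 2.30 Å for C4-C1 proved 0.12 Å too long. The potential was built to copy ωB97M-V with def2-TZVPD. A shift fitted to DFT on steps of this kind raised the energy of the separated reactants by four tenths of a kcal/mol.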